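`CC(C)[CH2:5][C:7](O)(O)[OH:3]`

The reacting carbon C7 bears three hydroxyl groups, and its fourth single bond runs to C5, the methylene carbon of an isobutyl group. One of the three hydroxyl oxygens carries the label O3, and the hydrogen on it is called H3. The step is drawn as `CC(C)[CH2:5][C:7](O)(O)[OH:3]>>O[C:7](O)=[O:3].CC(C)[CH3:5]`. Steps of two public data sets, computed anew, with the same pattern of forming, breaking and order-changing bonds between the same elements make up its class. The single reactant, `CC(C)[CH2:5][C:7](O)(O)[OH:3]`, is a neutral open-chain molecule: a four-carbon chain with all three hydroxyl groups on its end carbon C7 and a methyl branch on the carbon next to C5. C5 bears two hydrogens and is bonded to C7 and to a methine carbon. That methine carbon carries two methyl groups, and neither it nor these methyl groups takes part in any bond that changes. The two hydroxyl groups on C7 without labels also stay intact as drawn. No species in the step carries a formal charge, and none contains a ring as drawn. Two bonds break, O3-H3 and C7-C5, and one bond forms, C5-H3, so H3 passes from oxygen to carbon and the one-carbon unit parts from the isobutyl unit. C7-O3 rises to a double bond. At the saddle point, the reacting atoms C5, C7, O3 and H3 form a ring of four atoms. The products are carbonic acid, `[O:3]=[C:7](O)O`, in which C7 now bears a double bond to O3 beside its two hydroxyl groups, and isobutane, `CC(C)[CH3:5]`, in which C5 now bears three hydrogens as a methyl group. On geometries from B3LYP-D3(BJ)/def2-SVP throughout: electronic energies in the gas phase, with barriers from the minimum at the reactant end of the path. From B3LYP/def2-SVP to B3LYP-D3(BJ)/def2-SVP this step's barrier goes from 72.1 kcal/mol to 72.5 kcal/mol: by +0.4 kcal/mol. Over 194 steps of the class, computed alike, that change has a median of 0.0 kcal/mol; its middle eight tenths run from -0.4 kcal/mol to +0.4 kcal/mol: this step lies at the upper edge of that span. A small median move, 0.0 kcal/mol: what counts on a next step of this class computed alike is the allowance, 0.4 kcal/mol around the barrier at B3LYP/def2-SVP with the median added: it held in eight of ten or more of these steps. This step's own sum, 72.1 kcal/mol, misses its barrier at B3LYP-D3(BJ)/def2-SVP by 0.4 kcal/mol: within the allowance; with nothing added the two barriers lie 0.4 kcal/mol apart; this step is itself among the 194 steps counted.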